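Student: What can I read off this step from the drawing alone, atom by atom?

Tutor: Start with the groups around the reacting atoms in `C[S@@:9](=[O:7])[S:8][CH2:2]c1c(F)c(F)c(F)c(F)c1F>>C[S:9][OH:7].Fc1c(F)c(F)c([CH:2]=[S:8])c(F)c1F`. C2 carries a pentafluorophenyl ring, a six-membered carbon ring with fluorine on each of its five free positions, and it carries two hydrogens, of which H2 is the one that moves. S9 carries a methyl group and O7, and it is a stereocentre as drawn.

The step drawn here, read from left to right, is a syn elimination of a thiosulfinate over five centres, giving a thiocarbonyl compound and a sulfenic acid.

The left side is one molecule, in which C2 is joined to S8, S8 is joined to S9, and S9 holds O7 by a double bond. The right side has two molecules. One is the sulfenic acid `C[S:9][OH:7]`, where O7 sits between S9 and H2. The other is the thiocarbonyl compound `Fc1c(F)c(F)c([CH:2]=[S:8])c(F)c1F`, where C2 and S8 make up the thiocarbonyl group and the ring stands on C2.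

One new bond appears on the product side, H2-O7. Two bonds of the left side are gone, H2-C2 and S8-S9. H2 passes from C2 to O7. C2-S8 rises to a double bond, and S9-O7 drops to a single bond. At the transition state, H2, C2, S8, S9 and O7 form a ring of five atoms. On the right, S8 has C2 as its one neighbour. S9 has two neighbours there, and its stereocentre is gone.

Reaction energies are differences between the separate, relaxed molecules of the two sides; one set of geometries, optimised at B3LYP-D3(BJ)/def2-SVP, serves both levels; electronic energies in the gas phase are used throughout. At B3LYP/def2-SVP this step's reaction energy is 10.3 kcal/mol; at B3LYP-D3(BJ)/def2-SVP it is 17.7 kcal/mol; the shift is +7.4 kcal/mol. Within the class, over 83 counted steps, the shift has its median at +7.3 kcal/mol; +6.1 kcal/mol to +8.6 kcal/mol holds eight of ten; among those counted, this step lies inside that span. For a further step of this class, the reaction energy at B3LYP-D3(BJ)/def2-SVP is estimated as the one at B3LYP/def2-SVP plus 7.3 kcal/mol, give or take 1.3 kcal/mol, as far as that span reaches from the median; the margin is on the shift between the two levels alone, not on how accurate either level is. Worked on this step, 10.3 kcal/mol plus 7.3 kcal/mol makes 17.6 kcal/mol, where B3LYP-D3(BJ)/def2-SVP gives 17.7 kcal/mol; 0.1 kcal/mol apart, inside the margin.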